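The bonds to settle in `CC(C)=[C:2]=[O:4].CC(C)[CH:9]=[C:7]=O>>CC(C)=[C:2]1[O:4][C:7](=O)[C@H:9]1C(C)C`: C9-C2 forms, C7-O4 forms, C9-C7 drops to a single bond, C2-O4 drops to a single bond. The step drawn here, read from left to right, is a [2+2] cycloaddition of two ketenes to a 4-alkylidene beta-lactone (the diketene type).

Note to self, start with who is who. One molecule is dimethylketene, `CC(C)=[C:2]=[O:4]`. Its three-atom chain runs from the unlabelled carbon with two methyl groups, through the central carbon C2, to O4. C2 carries no hydrogen and no substituent, just its two double bonds, one to the dimethyl carbon and one to O4. The other molecule is isopropylketene, `CC(C)[CH:9]=[C:7]=O`. Here C7 is the central carbon, double-bonded to C9 and to an unlabelled oxygen. C9 is the terminal carbon, and it carries one hydrogen and one isopropyl group.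

Careful here: the two ketenes do not react through the same kind of double bond. Dimethylketene uses its carbon-oxygen double bond, C2-O4, and its carbon-carbon double bond stays as drawn. Isopropylketene uses its carbon-carbon double bond, C9-C7, and its carbon-oxygen double bond stays as drawn. The pairing is crosswise: C2 meets C9, and O4 meets C7. Nothing leaves, and all three structures are drawn with no formal charge.

New in `CC(C)=[C:2]1[O:4][C:7](=O)[C@H:9]1C(C)C` is a four-membered ring of C2, O4, C7 and C9, with O4 as its one oxygen. C2 now bears the double bond to the dimethyl carbon, C7 bears the carbonyl oxygen, and C9 bears its hydrogen and isopropyl group and is drawn as a stereocentre.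

In this class two molecules meet at the saddle point; level, geometries and harmonic frequencies: B3LYP-D3(BJ)/def2-SVP, gas phase; both barriers count from the separated molecules. Added here is the change in zero-point energy, the energy that a molecule's vibrations keep even at absolute zero. The barrier goes from 20.7 kcal/mol in electronic energy to 21.9 kcal/mol with zero-point energy: by +1.2 kcal/mol. Four in five of 272 counted reactions of the class show a correction from +0.8 kcal/mol to +1.9 kcal/mol, median +1.3 kcal/mol. Among these reactions a correction of +1.3 kcal/mol brought the electronic barrier to the one with zero-point energy, within a margin of 0.6 kcal/mol, in at least four cases in five. Here: 22.0 kcal/mol by the sum, 21.9 kcal/mol by the calculation: 0.1 kcal/mol apart, inside the margin.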